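`c1ccc([CH:1]=[N+:4]=[N-:7])cc1.C[C:5]#[C:2]C(F)(F)F`

Start with the ring: five reacting atoms, C1, N4, N7, C5 and C2, form it at the transition state of the reaction `c1ccc([CH:1]=[N+:4]=[N-:7])cc1.C[C:5]#[C:2]C(F)(F)F>>C[C:5]1=[C:2](C(F)(F)F)[C@H:1](c2ccccc2)[N:4]=[N:7]1`.

Left side first. C1 carries the phenyl ring and one hydrogen and is joined to N4, and N4 is joined to the terminal N7. In the alkyne, C5 carries the methyl group and C2 carries the trifluoromethyl group. Now the right side. C1-C2 forms, N7-C5 forms, and the ring closes. C1-N4 drops to a single bond. C2-C5 is drawn as the double bond of the ring, and C1 keeps its phenyl ring and its hydrogen.

The step drawn here, read from left to right, is a 1,3-dipolar cycloaddition of a diazo compound to an alkyne.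

One saddle point stands between these two ends. How high is it? How many numbers can carry the name barrier for that one structure, and how far apart do they lie?

Convention for this page: unless the sentence names something else, read every energy as electronic energy at ωB97M-V/def2-TZVP on geometries from B3LYP-D3(BJ)/def2-SVP in the gas phase and every barrier as measured from the separated molecules.

On that footing the calculation gives a 12.2 kcal/mol barrier above the separated molecules, in electronic energy at ωB97M-V/def2-TZVP//B3LYP-D3(BJ)/def2-SVP in the gas phase. This bare number is my starting line, and each further kind of energy gets its own entry below.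

Zero-point energy goes in next. The saddle point then carries a 13.1 kcal/mol barrier above the separated molecules, in electronic energy with zero-point energy at ωB97M-V/def2-TZVP//B3LYP-D3(BJ)/def2-SVP in the gas phase. Going from electronic energy to electronic energy with zero-point energy at B3LYP-D3(BJ)/def2-SVP in the gas phase moves the barrier, counted from the separated molecules, by 0.9 kcal/mol: the two values count as about the same.

Enthalpy is the next kind on the way. Here the step has a 12.8 kcal/mol barrier above the separated molecules, in enthalpy at ωB97M-V/def2-TZVP//B3LYP-D3(BJ)/def2-SVP in the gas phase. Going from electronic energy to enthalpy at B3LYP-D3(BJ)/def2-SVP in the gas phase moves the barrier, counted from the separated molecules, by 0.6 kcal/mol: the two values count as about the same.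

Free energy comes after that, with the harmonic treatment of the modes taken up front. The calculation arrives at a 25.6 kcal/mol barrier above the separated molecules, in free energy (harmonic, 1 atm) at ωB97M-V/def2-TZVP//B3LYP-D3(BJ)/def2-SVP in the gas phase.

Now the low modes get their own treatment. That version of the step has a 26.6 kcal/mol barrier above the separated molecules, in free energy (low modes after Grimme, 1 atm) at ωB97M-V/def2-TZVP//B3LYP-D3(BJ)/def2-SVP in the gas phase.

Last comes the standard state. The standard state of a free energy for dissolved molecules is the fixed reference concentration at which every species is counted, where the gas reference is a fixed pressure. Taken to that reference, the harmonic version has a 23.7 kcal/mol barrier above the separated molecules, in free energy (harmonic, 1 M) at ωB97M-V/def2-TZVP//B3LYP-D3(BJ)/def2-SVP in the gas phase. The version with the low modes treated apart has a 24.7 kcal/mol barrier above the separated molecules, in free energy (low modes after Grimme, 1 M) at ωB97M-V/def2-TZVP//B3LYP-D3(BJ)/def2-SVP in the gas phase.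

Where does the step lead?

The step has a -51.1 kcal/mol reaction energy between the minima at the two ends of the path, in electronic energy at ωB97M-V/def2-TZVP//B3LYP-D3(BJ)/def2-SVP in the gas phase.

The path shows a -45.1 kcal/mol reaction energy between the minima at the two ends of the path, in electronic energy at B3LYP-D3(BJ)/def2-SVP in the gas phase.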